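`C1CC[CH:3]=[C:8]([CH:1]=[CH2:5])C1.O=[N+]([O-])[C:7]#[C:6]C(F)(F)F`

The forecaster reasoned that an alkyne bearing a nitro group on C7 and a trifluoromethyl group on C6 was about as electron-poor as a small alkyne could be. The step under discussion, drawn with labels on its reacting atoms, is `C1CC[CH:3]=[C:8]([CH:1]=[CH2:5])C1.O=[N+]([O-])[C:7]#[C:6]C(F)(F)F>>O=[N+]([O-])[C:7]1=[C:6](C(F)(F)F)[CH2:5][CH:1]=[C:8]2CCCC[C@@H:3]21`. As drawn, from left to right, this step is a Diels-Alder reaction with an alkyne as the dienophile. Partner A is `[CH2:5]=[CH:1][C:8]1=[CH:3]CCCC1`, which bears C1, C3, C5 and C8, and partner B is `O=[N+]([O-])[C:7]#[C:6]C(F)(F)F`, which bears C6 and C7.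

The drawing itself settles which bonds change. Two bonds form, C5-C6 and C3-C7, and they close a new six-membered ring fused to the old one at C3 and C8. C1-C8 rises to a double bond, C5-C1 and C8-C3 drop to single bonds, and the triple bond C6-C7 becomes a double bond.

The forecaster reasoned that donation from partner A into partner B would govern the step, and that such strong activation would keep the barrier down. Alkyl substitution at C8 and C3 should raise the donor ability of partner A. Against that, the forecaster expected a cost from the planar s-cis arrangement that the vinyl group would have to adopt. It expected some further cost from the ring hydrogens at C3 and on the adjacent methylene. It reasoned that the entropy lost in bringing two molecules together would make up much of the barrier.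

For the two new contacts, the forecaster judged C5 to be the least hindered and most nucleophilic end of the diene. It judged C6 to be the alkyne carbon most ready to accept electrons. It expected the C5-C6 contact to be the tighter of the two at the transition state, and it expected C3-C7 to stay looser. The forecaster reasoned that strong activation of the alkyne and a strongly exothermic step would bring the transition state early, with both new bonds still long.

Here the reasoning from the structures ends and the calculation takes over. The optimised saddle point carries a single imaginary frequency of 236i cm-1, and the path runs in one stage. At that structure the calculation has C5-C6 at 2.26 Å at the transition state. The forecast of 2.15 Å for C5-C6 turned out 0.11 Å too short, which counts as a hit. The remaining contact appears as C3-C7 at 2.63 Å. The forecast of 2.55 Å for C3-C7 turned out 0.08 Å too short, which counts as a hit. The closed ring of the product has C5-C6 at 1.51 Å at the product end of the path and C3-C7 at 1.51 Å.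

Bond orders come next, and charges are IAO charges and bond orders are Wiberg bond orders in the IAO basis, at B3LYP-D3(BJ)/def2-SVP. The two new links show a bond order of 0.27 for C5-C6 at the transition state and a bond order of 0.13 for C3-C7. Along the chain of partner A the structure has a bond order of 1.59 for C5-C1, a bond order of 1.24 for C1-C8 and a bond order of 1.59 for C8-C3. Between the alkyne carbons the structure keeps a bond order of 2.43 for C6-C7. C5-C6 stands at 26% of its change in bond order, while C3-C7 stands at 12% of its change in bond order. On average the two forming bonds stand at 19% of their change in bond order. The blind forecast that the transition state would be early holds: the saddle point is early.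

Among the frontier orbitals, the calculation places the HOMO of partner A at -6.0 eV at B3LYP-D3(BJ)/def2-SVP and the LUMO of partner B at -3.7 eV at B3LYP-D3(BJ)/def2-SVP. The gap from the HOMO of partner A to the LUMO of partner B at B3LYP-D3(BJ)/def2-SVP, 2.3 eV, is smaller than the gap from the HOMO of partner B to the LUMO of partner A at B3LYP-D3(BJ)/def2-SVP, 8.3 eV. Partner A has given up 0.26 e of charge at the transition state, and partner B has taken up 0.26 e of charge at the transition state.

For the energies, here the level is ωB97M-V/def2-TZVP//B3LYP-D3(BJ)/def2-SVP in the gas phase, energies are told in free energy (low modes after Grimme, 1 atm) and a barrier is measured from the separated molecules, save where something else is named. The cost of reshaping the partners comes first: the calculation needs 9.7 kcal/mol of electronic energy to distort partner A into its transition-state shape at B3LYP-D3(BJ)/def2-SVP in the gas phase, and 10.7 kcal/mol of electronic energy to distort partner B into its transition-state shape at B3LYP-D3(BJ)/def2-SVP in the gas phase. Against these stands an electronic interaction energy of -22.7 kcal/mol between the two distorted partners at the transition state at B3LYP-D3(BJ)/def2-SVP in the gas phase. The step as a whole carries a reaction energy that comes to -66.2 kcal/mol in free energy (low modes after Grimme, 1 atm) between the separate, relaxed molecules of the two sides at ωB97M-V/def2-TZVP//B3LYP-D3(BJ)/def2-SVP in the gas phase.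

The remaining question is the height of the barrier. Keeping the structures of the saddle point and of the minima on both sides as B3LYP-D3(BJ)/def2-SVP gave them, the barrier in free energy (low modes after Grimme, 1 atm) above the separated molecules in the gas phase is 14.3 kcal/mol at B3LYP-D3(BJ)/def2-SVP, 18.2 kcal/mol at M06-2X/6-311+G(d,p), 17.3 kcal/mol at PBE0-D3(BJ)/def2-TZVP, 19.2 kcal/mol at ωB97X-D/def2-SVP and 21.7 kcal/mol at ωB97M-V/def2-TZVP. The blind forecast of 18.0 kcal/mol for the barrier in free energy (low modes after Grimme, 1 atm) above the separated molecules at ωB97M-V/def2-TZVP//B3LYP-D3(BJ)/def2-SVP in the gas phase turned out 3.7 kcal/mol too low.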